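`[H]/[N:3]=[CH:5]/C[C:2](C)([C:8]#C)[OH:6]`

Student: How high is the barrier of this step, and how does that number depend on the level of theory named with it?

Tutor: Begin with the ring of atoms in which the bonds change. At the saddle point the reacting atoms form a ring of six: H6, O6, C2, C8, C5 and N3. Now read the reactant, `[H]/[N:3]=[CH:5]/C[C:2](C)([C:8]#C)[OH:6]`. C2 carries a methyl group, the hydroxyl group made of O6 and H6, and the ethynyl group that starts at C8. One methylene group links C2 to C5, the carbon of the imine, which is doubly bonded to N3. In the product, `C#[C:8][CH:5](C[C:2](C)=[O:6])[NH2:3]`, the ethynyl group stands on C5, and the former H6 stands on N3. Two bonds form, C5-C8 and N3-H6. Two bonds break, C2-C8 and O6-H6. C2-O6 rises to a double bond, which leaves a methyl ketone. C5-N3 drops to a single bond, which leaves an amine. All of this happens in the same step.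

What does it cost to hand an ethynyl group from one carbon to another while a hydrogen passes from oxygen to nitrogen? How does the answer differ between the levels applied to this saddle point? A convention comes ahead of any energy: unless something else is named, an energy here is an electronic energy at B3LYP-D3(BJ)/def2-SVP in the gas phase, and a barrier is counted from the minimum at the reactant end of the path. That is also the level at which the saddle point and the two minima beside it were optimised; each other level is a single point on those structures.

For the geometry's own level, the calculation finds a 47.6 kcal/mol barrier in electronic energy above the minimum at the reactant end of the path at B3LYP-D3(BJ)/def2-SVP in the gas phase. The product end of the path lies at a -9.0 kcal/mol reaction energy in electronic energy between the minima at the two ends of the path at B3LYP-D3(BJ)/def2-SVP in the gas phase.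

Next take the level whose name lacks the dispersion term. Here the climb is a 48.2 kcal/mol barrier in electronic energy above the minimum at the reactant end of the path at B3LYP/def2-SVP//B3LYP-D3(BJ)/def2-SVP in the gas phase. Set against the geometry's own level, in electronic energy in the gas phase, the change from B3LYP-D3(BJ)/def2-SVP to B3LYP/def2-SVP//B3LYP-D3(BJ)/def2-SVP moves the barrier, counted from the minimum at the reactant end of the path, by 0.6 kcal/mol, which counts as about the same. The two minima are separated by a -9.3 kcal/mol reaction energy in electronic energy between the minima at the two ends of the path at B3LYP/def2-SVP//B3LYP-D3(BJ)/def2-SVP in the gas phase.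

The remaining level gives a 52.9 kcal/mol barrier in electronic energy above the minimum at the reactant end of the path at M06-2X/def2-TZVP//B3LYP-D3(BJ)/def2-SVP in the gas phase, along with a -7.8 kcal/mol reaction energy in electronic energy between the minima at the two ends of the path at M06-2X/def2-TZVP//B3LYP-D3(BJ)/def2-SVP in the gas phase. As for the shift, in electronic energy in the gas phase, the change from B3LYP-D3(BJ)/def2-SVP to M06-2X/def2-TZVP//B3LYP-D3(BJ)/def2-SVP raises the barrier, counted from the minimum at the reactant end of the path, by 5.3 kcal/mol.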